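Question: for the rearrangement `Brc1ccc([C:2]([CH2:4][O:6][CH:7]=[CH2:3])=[CH2:9])cc1>>Brc1ccc([C:2](=[CH2:4])[CH2:9][CH2:3][CH:7]=[O:6])cc1`, say from the structures which bonds change, and then follow the reaction along its path to its barrier.

Start with the groups around the reacting atoms in `Brc1ccc([C:2]([CH2:4][O:6][CH:7]=[CH2:3])=[CH2:9])cc1`. C2 carries the bromophenyl ring, the terminal methylene C9 by a double bond, and the methylene C4. C4 is bonded to the ether oxygen O6. O6 in turn carries a vinyl group, made of C7 and the terminal methylene C3. The bromine sits on the ring opposite to C2, away from every reacting atom. In the product `Brc1ccc([C:2](=[CH2:4])[CH2:9][CH2:3][CH:7]=[O:6])cc1` the ring is still on C2, the chain ends in an aldehyde group at C7, and the terminal methylene on C2 is now C4.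

Reading the two drawings against each other gives the bond changes. C3-C9 forms. O6-C4 breaks. C7-O6 rises to a double bond, and C4-C2 rises to a double bond. C3-C7 drops to a single bond, and C2-C9 drops to a single bond. The six reacting atoms form a ring of six at the transition state, and its shape there is a boat.

What would one expect without any number? The forecaster reasoned that a boat should cost more than the alternative shape of the ring. It thought that the aryl group is conjugated with a double bond on both sides of the reaction, so that it should not help the transition state. The bromine was thought to be remote and weak in its effect. From this the forecaster expected a barrier above that of the chair. The forecaster argued that the aryl ring would support partial positive character at C2, so that the carbon-oxygen bond should break ahead of the carbon-carbon bond being made, but the premise is mistaken: breaking O6-C4 puts positive character on the ends of the allyl unit, C4 and C9, rather than on its middle carbon. The forecaster judged the reaction exothermic, since a carbonyl group replaces a vinyl ether, and it therefore expected an early transition state. The forecaster pictured a single passage over one barrier, and it expected no intermediate.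

Now the path itself, with two conventions fixed beforehand: energies are given in electronic energy at B3LYP-D3(BJ)/def2-SVP in the gas phase, unless something else is named, and a barrier is counted from the minimum at the reactant end of the path. Also, by bond order is meant the Wiberg bond order in the IAO basis.

Look at the two bonds that are made and broken near the reactant end: at 4% of the stretch of the path in which the bonds change the electronic energy at B3LYP-D3(BJ)/def2-SVP in the gas phase is 15.0 kcal/mol above the minimum at the reactant end of the path, with C3-C9 at 2.70 Å (bond order 0.04), O6-C4 at 1.49 Å (0.87).

Where is the top of the path? The calculation places it as follows: the transition state lies at 42% of the stretch of the path in which the bonds change. On its position, the blind forecast that the transition state would be early does not hold: judged by how far the bond changes have come, the transition state is central.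

The height there comes out as a barrier of 29.4 kcal/mol in electronic energy above the minimum at the reactant end of the path at B3LYP-D3(BJ)/def2-SVP in the gas phase. A second functional on the same geometry yields a barrier of 34.8 kcal/mol in electronic energy above the minimum at the reactant end of the path at ωB97M-V/def2-TZVP//B3LYP-D3(BJ)/def2-SVP in the gas phase. The blind forecast of 33.0 kcal/mol for the barrier in electronic energy above the minimum at the reactant end of the path at B3LYP-D3(BJ)/def2-SVP in the gas phase was 3.6 kcal/mol too high.

Next, the same two bonds on the product side of the top: at 76% of the stretch of the path in which the bonds change the electronic energy at B3LYP-D3(BJ)/def2-SVP in the gas phase is 16.4 kcal/mol above the minimum at the reactant end of the path, with C3-C9 at 1.97 Å (bond order 0.75), O6-C4 at 2.25 Å (0.10).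

How do the two bonds stand relative to each other? In the computed bond orders, O6-C4 is half changed at 38% of the stretch of the path in which the bonds change, and C3-C9 is half changed at 55% of that stretch. Turning to the sequence: the blind forecast that O6-C4 would change before C3-C9 along the path has the numbers leaning its way: they put O6-C4 ahead, though not by enough on every measure for a firm call.

As for the number of stages, the forecast that the path would run in one stage holds: the path runs in one stage.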